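Reading `CO[C:9]1=[CH:1][C@H:3](C(C)C)[C:8]1=O>>CO[C:9](/[CH:1]=[CH:3]/C(C)C)=[C:8]=O`, the bond that has to be broken is C8-C3, and the drawing makes no bond between two atoms that were apart. As drawn, from left to right, this step is an electrocyclic ring opening of a cyclobutenone to a vinylketene. The molecule on the left is a four-membered ring ketone, with a methoxy group and an isopropyl group as its two substituents. The molecule on the right is an open chain with no ring, a ketene at one end and an isopropyl group at the other. C8 is the carbonyl carbon of the ring, and C3 is the ring carbon that bears the isopropyl group and one hydrogen. On the product side, C8-C9 rises to a double bond, and C8 is the middle carbon of the ketene, with its oxygen at the outer end. C9-C1 drops to a single bond, while C1-C3 rises to a double bond. The methoxy group sits on C9, which on the product side is the ketene carbon joined to the alkene. C3 is a stereocentre on the left, and on the right that stereocentre is gone. The double bond at C1-C3 is drawn trans, with the isopropyl group on C3 across from C9.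

The two reaction energies told here are taken between the reactant and the product, each at its lowest located minimum, as the product side's energy less the reactant side's; the level is B3LYP-D3(BJ)/def2-SVP in the gas phase, for geometries and harmonic frequencies too; the class is one in which one molecule becomes another; 298.15 K, every species an ideal gas at 1 atm. This step's reaction energy is 10.9 kcal/mol in electronic energy and 8.1 kcal/mol in free energy: a correction of -2.8 kcal/mol. This correction is made of -0.7 kcal/mol in zero-point energy and thermal enthalpy and -2.1 kcal/mol in the entropy term. Across all classes, over 14,077 computed steps in which one molecule becomes another (none larger than 26 non-hydrogen atoms), the corrections centre on a median of 0.0 kcal/mol, with four in five between -1.7 kcal/mol and +2.8 kcal/mol; for any such step of a class not counted here the electronic reaction energy stands as the estimate; margin 2.8 kcal/mol. The 919 steps counted for this class have their median correction at -1.8 kcal/mol, and four in five of the corrections lie between -2.7 kcal/mol and -0.9 kcal/mol; this step's own correction lies under that range. Knowing the class sharpens the estimate: take 1.8 kcal/mol off the electronic reaction energy of a further step to reach the one in free energy, margin 0.9 kcal/mol, that range's farthest reach from its median; the two margins come from how far the corrections scatter; the error of the level itself is in neither. Here the rule by the count of molecules leaves 10.9 kcal/mol as it stands, and the calculation gives 8.1 kcal/mol: a gap of 2.8 kcal/mol, inside that rule's margin of 2.8 kcal/mol. By the class's rule the estimate is 10.9 kcal/mol less 1.8 kcal/mol, or 9.1 kcal/mol: a gap of 1.0 kcal/mol to the computed 8.1 kcal/mol, outside that rule's margin of 0.9 kcal/mol; here the class's rule comes nearer.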